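The bonds that have to be made and broken in this step are named by the atom labels of `[H]/[N:7]=[C:5](\N)N/[C:8](N)=[CH:2]/N>>N[C@:5]12N[C@@:8]1(N)[C@H:2](N)[NH:7]2`. A class here gathers steps in which the same bonds change; in this step a carbon-carbon bond forms, a carbon-nitrogen bond forms, a carbon-carbon double bond becomes a single bond and a carbon-nitrogen double bond becomes a single bond; its fellow members are steps that start from one molecule, from a public data set, recomputed here. Of a structure only the changing bonds, and which of them have an atom in common, decide on membership; 9 non-hydrogen atoms is the largest member's size. The reactant is a single open-chain molecule of three carbon and five nitrogen atoms. C5 carries the double bond to N7, an amino group and the nitrogen that links it to C8, and N7 bears one hydrogen. C8 carries that linking nitrogen, an amino group and the double bond to C2, and C2 bears an amino group and one hydrogen. C5-C8 forms across the linking nitrogen, and C2-N7 forms between the outer ends of the two double bonds. C8-C2 drops to a single bond, and C5-N7 drops to a single bond. At the saddle point the reacting atoms C5, C8, C2 and N7 form a ring of four atoms. The product is a fused bicycle: a three-membered ring of C5, C8 and the linking nitrogen shares the new C5-C8 bond with a four-membered ring closed by the new C2-N7 bond. C5 and C8 are the fusion atoms, each bearing an amino group; C2 is a ring carbon with an amino group and a hydrogen, and N7 is a ring nitrogen with one hydrogen. The geometries come from B3LYP-D3(BJ)/def2-SVP; the barriers, electronic energies in the gas phase, count from the minimum at the reactant end of the path. 66.2 kcal/mol at B3LYP-D3(BJ)/def2-SVP, 64.4 kcal/mol at ωB97M-V/def2-TZVP: this step's barrier moves by -1.8 kcal/mol between the two. In its class, 91 steps computed alike, the same change comes to -2.8 kcal/mol in the median and to between -6.6 kcal/mol and +1.3 kcal/mol in eight of ten: this step lies inside that span. Here the allowance outweighs the class's median move, -2.8 kcal/mol; what carries over to a next step computed alike is the barrier at B3LYP-D3(BJ)/def2-SVP plus the class's median, with an allowance of 4.1 kcal/mol, as an estimate of the barrier at ωB97M-V/def2-TZVP: of the steps counted, eight of ten or more bear that out. Left as it stands, this step's 66.2 kcal/mol at B3LYP-D3(BJ)/def2-SVP lies 1.8 kcal/mol from its barrier at ωB97M-V/def2-TZVP; once the median is added the distance is 1.0 kcal/mol (the sum: 63.4 kcal/mol): within the allowance. This step is one of the 91 steps counted.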